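Let us begin with what the forecaster has in front of it: the structures, the bonds that change, the level and the medium. It has no computed energy, no computed distance and no picture of the saddle point. We can put the same starting point on the board: `O=[S@:4]1[CH2:5][CH:3]=[CH:8][C@@H:6](C2CC2)[O:9]1>>O=[S:4]=[O:9].C1CC1/[CH:6]=[CH:8]/[CH:3]=[CH2:5]`

The step drawn here, read from left to right, is a retro-hetero-Diels-Alder loss of sulfur dioxide from a sultine to a diene.

Let us read the drawing slowly. The ring has six atoms, S4, C5, C3, C8, C6 and O9 in that order, and it closes from O9 back to S4. A second oxygen sits on S4 outside the ring, and C6 carries a cyclopropyl group. C3-C8 is the one double bond of the ring. Going across the arrow, C5-S4 and C6-O9 break, C5-C3 and C8-C6 each rise to a double bond, C3-C8 drops to a single bond, and O9-S4 rises to a double bond. That leaves sulfur dioxide and a diene with the cyclopropyl group still on C6.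

Now we follow the forecaster's reasoning. The forecaster judged C5-S4 to be a long, weak bond that should stretch readily. The forecaster reasoned that C6-O9 would be shorter and stronger, and that the cyclopropyl group would pull it along as C6 took on partial positive character. It concluded that C6-O9 should stretch by somewhat less than C5-S4 at the transition state. The forecaster argued that losing a very stable small molecule and forming a conjugated diene would leave the two ends of the path roughly balanced in energy. It expected the cyclopropyl group to bring the barrier below that of an unsubstituted sultine. The forecaster concluded that balanced ends should put the transition state near the middle of the path.

So we turn to the calculation, and we take the carbon-sulfur bond to begin with. The optimised reactant has a C5-S4 distance of 1.85 Å at the reactant end of the path, and the saddle point has a C5-S4 distance of 2.17 Å at the transition state. The forecast of 2.45 Å for C5-S4 came out 0.28 Å too long.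

Next we look at the carbon-oxygen bond, which starts from a C6-O9 distance of 1.44 Å at the reactant end of the path and arrives at a C6-O9 distance of 1.97 Å at the transition state. The forecast of 2.00 Å for C6-O9 came out 0.03 Å too long, which counts as a hit. But C6-O9 has stretched by more than C5-S4, so the forecast that it would stretch by less does not hold.

What kind of motion carries the molecule over the saddle? The reacting atoms form a ring of six atoms there, and the shape is endo. The structure has a single imaginary frequency of 327i cm-1. C5-S4 makes up 30% of the stretching of the two breaking bonds in the imaginary mode, and C6-O9 makes up 70% of the stretching of the two breaking bonds in the imaginary mode. Along the path the bonds change in one stage.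

Where on the path does this structure stand? We turn to the bond orders. To fix the terms, charges are IAO charges and bond orders are Wiberg bond orders in the IAO basis, at B3LYP-D3(BJ)/def2-SVP. The two breaking bonds appear as C5-S4 with a bond order of 0.48 at the transition state and C6-O9 with a bond order of 0.39. Around the carbon chain we read C5-C3 with a bond order of 1.30, C8-C6 with a bond order of 1.32 and C3-C8 with a bond order of 1.53. On the sulfur side the ring bond is O9-S4 with a bond order of 1.06. C5-S4 has covered 46% of the way to its product bond order, and C6-O9 has covered 59% of the way to its product bond order. The two breaking bonds have made 53% of their change in bond order on average. The blind forecast that the transition state would be central holds: this is a central transition state.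

That leaves the energy. On the board we note that barriers are counted from the minimum at the reactant end of the path; unless something else is named they are given in electronic energy with zero-point energy, in the gas phase, at ωB97M-V/def2-TZVP//B3LYP-D3(BJ)/def2-SVP. The step as drawn comes with a 3.5 kcal/mol reaction energy in electronic energy with zero-point energy between the minima at the two ends of the path at ωB97M-V/def2-TZVP//B3LYP-D3(BJ)/def2-SVP in the gas phase. For the climb itself the calculation gives a 19.4 kcal/mol barrier in electronic energy with zero-point energy above the minimum at the reactant end of the path at ωB97M-V/def2-TZVP//B3LYP-D3(BJ)/def2-SVP in the gas phase. The blind forecast of 25.0 kcal/mol for the barrier in electronic energy with zero-point energy above the minimum at the reactant end of the path at ωB97M-V/def2-TZVP//B3LYP-D3(BJ)/def2-SVP in the gas phase came out 5.6 kcal/mol too high.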